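`COC(=O)[C:6]1=[C:9](c2ccc(Br)cc2)[N:1](C)[C:10](=[O:4])[C:2]1=[O:5]>>COC(=O)[C:6](/[C:9](c1ccc(Br)cc1)=[N:1]/C)=[C:2]=[O:5].[C-:10]#[O+:4]`

`COC(=O)[C:6]1=[C:9](C(F)(F)F)[N:1](C)[C:10](=[O:4])[C:2]1=O>>COC(=O)[C:6](/[C:9](C(F)(F)F)=[N:1]/C)=[C:2]=O.[C-:10]#[O+:4]`

One class holds both reactions shown: taken from left to right as drawn, either one is a loss of carbon monoxide from a pyrrole-2,3-dione to an imidoylketene.

The single change between the two structures is the group on C9: the 4-bromophenyl member carries a 4-bromophenyl ring there, and the trifluoromethyl member carries a trifluoromethyl group. The left-hand side of each member is one molecule, a five-membered ring of one nitrogen and four carbons. The right-hand side of each member is two molecules, an open-chain imidoylketene and carbon monoxide. In both members, the ring bonds N1-C10 and C10-C2 are lost. C10 and O4 stand on the right-hand side as carbon monoxide, with C10-O4 drawn as a triple bond. The open chain runs from C2 through C6 and C9 to N1. In this chain, N1-C9 rises to a double bond, C2-C6 rises to a double bond, and C6-C9 drops to a single bond. On each side, the changed group stands directly on C9, an atom whose bonds change. On the left-hand side, C9 is a ring carbon joined to N1 and C6; on the right-hand side, it is the carbon of the new double bond to N1, in the open chain of the imidoylketene.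

One definition serves both members: right-hand side less left-hand side, taken between the separate, relaxed molecules of the two sides; the level B3LYP-D3(BJ)/def2-SVP and the gas phase are common to the four reaction energies; a difference of 1.0 kcal/mol or less is too close to call; above that, the lower reaction energy is the more negative or less positive one; neither kind of energy has structures of its own: structures and harmonic frequencies are those of B3LYP-D3(BJ)/def2-SVP; the conditions behind a free energy are an ideal gas at 1 atm for each molecule, and 298.15 K; where one molecule becomes two, vibration is traded for the free motion of a further molecule, and the entropy so gained puts the reaction energy in free energy below the electronic one.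

The reaction energies in electronic energy are 39.9 kcal/mol (the 4-bromophenyl member) and 35.2 kcal/mol (the trifluoromethyl member); the trifluoromethyl member's reaction energy is the lower of the two, by 4.7 kcal/mol.

The 4-bromophenyl member has a reaction energy of 23.5 kcal/mol in free energy, the trifluoromethyl member one of 19.2 kcal/mol: the trifluoromethyl member is lower in reaction energy by 4.3 kcal/mol.

Subtracting the 4-bromophenyl member's reaction energy from the trifluoromethyl member's gives the energy of a formal exchange: the trifluoromethyl member's reaction forwards, the 4-bromophenyl member's backwards.

The shifts from electronic energy to free energy are -16.4 kcal/mol (the 4-bromophenyl member) and -16.0 kcal/mol (the trifluoromethyl member); with its sign, the difference is -4.7 kcal/mol before and -4.3 kcal/mol after the change, 0.4 kcal/mol apart.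

Within the class (202 counted pairs from 139 reactions), the median sizes are 16.5 kcal/mol for the shift of a reaction energy and 0.4 kcal/mol for the change of a difference; in eight pairs out of ten the change stays at 0.8 kcal/mol or less; for the 150 pairs that can be ranked in electronic energy, the ranking in free energy is the same in 144, reversed in none and too close to call in 6; that count includes this pair.

For a pair of the class that was not counted, the difference in free energy can be put equal to the one in electronic energy, a rule that is off by 0.8 kcal/mol or less eight times out of ten; the ranking is kept in 144 of 150 ranked pairs; for a single reaction energy the median shift is 16.5 kcal/mol, two times the difference's 0.4 kcal/mol or more; agreement between the two settings is counted; the accuracy of the harmonic treatment is a separate matter.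

Held against that rule, this pair's difference changes by 0.4 kcal/mol, within the rule's 0.8 kcal/mol; the trifluoromethyl member stays the lower member, in electronic energy and in free energy.

How often such an estimate holds was counted on some computed cases of the class; for further cases it may hold less often.

B3LYP-D3(BJ)/def2-SVP puts the electronic reaction energies too high: on the same geometries ωB97M-V/def2-TZVP gives +28.8 kcal/mol for the 4-bromophenyl member and +24.4 kcal/mol for the trifluoromethyl member.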